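A student asks: how high is the barrier of this step, when one saddle point can be quoted as several different numbers?

Begin with the step as drawn: `C[N+:9](=[CH2:2])[CH2-:1].C[C:7]#[C:8]c1ccc(Br)cc1>>C[N:9]1[CH2:2][C:7](C)=[C:8](c2ccc(Br)cc2)[CH2:1]1`. N9 carries a methyl group and a formal plus charge, with a double bond to the methylene carbon C2 and a single bond to the methylene carbon C1, which bears the formal minus charge. In the other partner, C7 and C8 share a triple bond; C7 bears a methyl group and C8 a para-bromophenyl ring. Two bonds form, C2-C7 and C1-C8, and they close a ring of five atoms, with C7-C8 a double bond and C2-N9 a single bond in the product.

As drawn, from left to right, this step is a 1,3-dipolar cycloaddition of an azomethine ylide to an alkyne.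

From these structures one would expect a very reactive ylide, with no electron-withdrawing group on either end to temper it. The forecaster thought the aryl ring would activate the alkyne only mildly. It reasoned that the barrier from the complex should still be low, and that the internal alkyne should keep it from dropping further. The forecaster also expected a strongly negative reaction energy, because it pictured a high-energy ylide and a triple bond giving way to two strong carbon-carbon single bonds and a ring alkene conjugated to the aryl ring.

Now for numbers, and first the convention: the level is ωB97M-V/def2-TZVP//B3LYP-D3(BJ)/def2-SVP in the gas phase, the energies are given in electronic energy and a barrier is counted from the complex of the two partners, unless something else is named. The calculation gives a barrier that comes to 5.7 kcal/mol in electronic energy above the complex of the two partners at ωB97M-V/def2-TZVP//B3LYP-D3(BJ)/def2-SVP in the gas phase. The blind forecast of 9.0 kcal/mol for the barrier in electronic energy above the complex of the two partners at ωB97M-V/def2-TZVP//B3LYP-D3(BJ)/def2-SVP in the gas phase came out 3.3 kcal/mol too high.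

Now move away from the bare electronic energy, one kind at a time. The first stop is a barrier that comes to 6.6 kcal/mol in electronic energy with zero-point energy above the complex of the two partners at ωB97M-V/def2-TZVP//B3LYP-D3(BJ)/def2-SVP in the gas phase. Enthalpy brings a barrier that comes to 5.4 kcal/mol in enthalpy above the complex of the two partners at ωB97M-V/def2-TZVP//B3LYP-D3(BJ)/def2-SVP in the gas phase.

The next kind is the one that enters the rate of a step: it counts the entropy term as well as the heat term.

The saddle point stands at a barrier that comes to 9.5 kcal/mol in free energy (harmonic, 1 atm) above the complex of the two partners at ωB97M-V/def2-TZVP//B3LYP-D3(BJ)/def2-SVP in the gas phase. The other standard state gives a barrier that comes to 9.5 kcal/mol in free energy (harmonic, 1 M) above the complex of the two partners at ωB97M-V/def2-TZVP//B3LYP-D3(BJ)/def2-SVP in the gas phase. The treatment of the low modes then leads to a barrier that comes to 8.2 kcal/mol in free energy (low modes after Grimme, 1 atm) above the complex of the two partners at ωB97M-V/def2-TZVP//B3LYP-D3(BJ)/def2-SVP in the gas phase. The last kind on the way is a barrier that comes to 8.2 kcal/mol in free energy (low modes after Grimme, 1 M) above the complex of the two partners at ωB97M-V/def2-TZVP//B3LYP-D3(BJ)/def2-SVP in the gas phase.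

Next, keep the geometries and change the method. Level after level on the same structures (the saddle point and the minima on both sides, from B3LYP-D3(BJ)/def2-SVP), the barrier in electronic energy above the complex of the two partners in the gas phase reads 4.4 kcal/mol at B3LYP-D3(BJ)/def2-SVP, 5.5 kcal/mol at B3LYP-D3(BJ)/def2-TZVP, 6.1 kcal/mol at ωB97X-D/def2-SVP and 5.7 kcal/mol at ωB97M-V/def2-TZVP. Take the basis set first: from B3LYP-D3(BJ)/def2-SVP to B3LYP-D3(BJ)/def2-TZVP//B3LYP-D3(BJ)/def2-SVP the barrier, counted from the complex of the two partners, rises by 1.1 kcal/mol; both barriers are in electronic energy in the gas phase. Then the functional: from B3LYP-D3(BJ)/def2-SVP to ωB97X-D/def2-SVP//B3LYP-D3(BJ)/def2-SVP the barrier, counted from the complex of the two partners, rises by 1.7 kcal/mol; both barriers are in electronic energy in the gas phase.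

Solvent comes last, in four continuum models. Going from the gas phase to a conductor-like polarizable continuum model of toluene at B3LYP-D3(BJ)/def2-SVP, in electronic energy, moves the barrier, counted from the complex of the two partners, by 0.1 kcal/mol: the two values count as about the same. Next, going from the gas phase to the SMD (solvation model based on density) continuum model of toluene at B3LYP-D3(BJ)/def2-SVP, in electronic energy, moves the barrier, counted from the complex of the two partners, by 0.3 kcal/mol: the two values count as about the same. The more polar medium gets the same two models. Here, going from the gas phase to a conductor-like polarizable continuum model of acetonitrile at B3LYP-D3(BJ)/def2-SVP, in electronic energy, moves the barrier, counted from the complex of the two partners, by 0.3 kcal/mol: the two values count as about the same. And going from the gas phase to the SMD (solvation model based on density) continuum model of acetonitrile at B3LYP-D3(BJ)/def2-SVP, in electronic energy, moves the barrier, counted from the complex of the two partners, by 0.5 kcal/mol: the two values count as about the same.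

Where does the step lead? The geometry's level shows a reaction energy that comes to -75.8 kcal/mol in electronic energy between the minima at the two ends of the path at B3LYP-D3(BJ)/def2-SVP in the gas phase. The path ends in a reaction energy that comes to -80.3 kcal/mol in electronic energy between the minima at the two ends of the path at ωB97M-V/def2-TZVP//B3LYP-D3(BJ)/def2-SVP in the gas phase. The blind forecast of -66.0 kcal/mol for the reaction energy in electronic energy between the minima at the two ends of the path at ωB97M-V/def2-TZVP//B3LYP-D3(BJ)/def2-SVP in the gas phase came out 14.3 kcal/mol too high.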